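I look first at the groups on the ruthenium in this step: `c1ccn(-c2ccsc2[CH:4]=[O:1])c1.[RuH2:3]<-1<-2(<-[C-]#[O+])<-[P](CC[NH:6]1CC[P]2(c1ccccc1)c1ccccc1)(c1ccccc1)c1ccccc1>>c1ccn(-c2ccsc2[CH2:4][O-:1])c1.[RuH+:3]<-1<-2(<-[C-]#[O+])<-[P](c3ccccc3)(c3ccccc3)CC[NH:6]2CC[P]1(c1ccccc1)c1ccccc1`. In the starting complex Ru3 carries carbon monoxide and an amine pincer with two diphenylphosphino arms. The origin of energies and coordinates is a neural network potential named OrbMol v2. An arrow in the drawing is a bond whose two electrons come from the ligand. At the start the two molecules make up one complex. The partner is an aldehyde on a sulfur ring, and that ring also bears a nitrogen ring. C4 carries O1. In the drawing C4-H3 forms, and Ru3-H3 breaks. The step is a hydride transfer from ruthenium to a carbonyl carbon, which gives an ion pair. It is not drawn, but at the end H3 is still held by Ru3 as well. H6 stays on N6, and at the end it holds O1 in an ion pair, and its own move was not followed.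

The forecaster had the structures, the type of step, the method and a remark on the start, and no number. The forecaster judged that the two hydrides on the metal drove the step, each a very strong donor that weakened the other's bond and left H3 ready to go, while the phosphine arms and the amine kept the centre rich in electrons despite the pull of carbon monoxide. It reasoned that H6 held O1 by a hydrogen bond at the start, polarising the carbonyl, and that this bond strengthened as negative charge built on O1, which brought the barrier down considerably. It judged that the electron-rich sulfur ring and its nitrogen-ring substituent donated into C4 and made it a somewhat poorer acceptor, yet it expected an unhindered aldehyde to stay reactive and the barrier to stay low. It weighed the cost of separating charge in the gas phase against the alkoxide held tightly by H6, the pull of the cationic metal at its open site and the loss of the paired hydrides, and it expected these to roughly cancel, leaving the step close to thermoneutral and perhaps slightly uphill. With a small barrier and balanced energies, it placed the saddle point somewhat early to central, with C4-H3 still long and Ru3-H3 stretched only modestly.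

Now I turn to the calculation and take the geometry first. At the top C4-H3 reads 1.59 Å, and Ru3-H3 is 1.75 Å at the top. The forecast of 1.75 Å for C4-H3 at the saddle lay 0.16 Å too long. The forecast of 1.82 Å for Ru3-H3 at the saddle lay 0.07 Å too long. The amine side comes next. O1···H6 is 1.82 Å at the top, and N6-H6 reads 1.03 Å at the top. O1-C4 is 1.25 Å at the top. Then I read the angles. At the top the angle Ru3-H3-C4 comes to 141°, and at the top the angle N6-H6-O1 comes to 154°. At the top Ru3-N6 comes to 2.18 Å. Bond lengths at the start and the end are left out, as too few were checked.

I turn to the energies. OrbMol v2 aims to copy ωB97M-V/def2-TZVPD; a small network taught at this level on like steps corrected the electronic energies. Zero-point energy is missing from the electronic energies, while a hydrogen moves in this step. Values are gas-phase electronic energy, counted from the first minimum. I find a saddle point 5.4 kcal/mol above the start. Only one starting arrangement and conformer of the partners was followed. On the barrier the forecaster offered 7.0 kcal/mol, which is 1.6 kcal/mol too high. The step ends 2.3 kcal/mol above its start. The guess for end minus start, 1.0 kcal/mol, was 1.3 kcal/mol too low.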